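What could the forecaster see, and what could it not? It had the structures, the bonds that change, the level and the medium, and it had no number of the calculation. The step before it is `COC(=O)[C:8](C)=[N+:6]=[N-:4].C[C:3]#[C:2]c1ccco1>>COC(=O)[C@@:8]1(C)[N:6]=[N:4][C:3](C)=[C:2]1c1ccco1`. As drawn, from left to right, this step is a 1,3-dipolar cycloaddition of a diazo compound to an alkyne. Partner A is `COC(=O)[C:8](C)=[N+:6]=[N-:4]`, which bears N4, N6 and C8, and partner B is `C[C:3]#[C:2]c1ccco1`, which bears C2 and C3.

What can be read off the drawing alone? C8 carries the ester group and a methyl group, and it is bonded to N6, which is bonded to the terminal N4. In the other molecule, C2 carries the furan ring and C3 a methyl group. Two bonds form, C8-C2 and N4-C3, so a five-membered ring closes. The product drawing has C2-C3 as a double bond and C8-N6 as a single bond.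

What can a reader of structures make of that? The forecaster reasoned that the ester group would make the dipole a poor nucleophile at C8. It thought that the furan ring would make the alkyne electron rich. It expected the bond N4-C3 to run somewhat ahead of C8-C2, and it judged that the imbalance should stay moderate. It guessed a length for each of the two new bonds from that picture. The forecaster assumed that the ester would have to twist out of conjugation in the s-trans arrangement. It reasoned that the barrier should follow from that twist and from the meeting of an electron-poor dipole with an electron-rich alkyne. It expected a transition state of central character.

Each of these claims needs its number. How many stages does the path have? The path runs in one stage. And what does the climb cost? Unless something else is named, an energy here is an electronic energy at ωB97M-V/def2-TZVP on geometries from B3LYP-D3(BJ)/def2-SVP in the gas phase and a barrier is counted from the complex of the two partners. What must each partner pay to take up its shape at the top? The electronic distortion energy of partner A at B3LYP-D3(BJ)/def2-SVP in the gas phase, 21.1 kcal/mol, is larger than that of partner B, 13.1 kcal/mol. What do the two distorted partners offer each other in return? Their contact brings an electronic interaction energy of -19.7 kcal/mol between the two distorted partners at the transition state at B3LYP-D3(BJ)/def2-SVP in the gas phase.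

How high is the top itself? From the separated molecules the calculation reaches a barrier of 14.6 kcal/mol in electronic energy above the separated molecules at B3LYP-D3(BJ)/def2-SVP in the gas phase. A second count of the climb gives a barrier of 25.1 kcal/mol in electronic energy above the complex of the two partners at ωB97M-V/def2-TZVP//B3LYP-D3(BJ)/def2-SVP in the gas phase. The blind forecast of 21.0 kcal/mol for the barrier in electronic energy above the complex of the two partners at ωB97M-V/def2-TZVP//B3LYP-D3(BJ)/def2-SVP in the gas phase proved 4.1 kcal/mol too low. Beyond the top lies the product, with a reaction energy that comes to -45.4 kcal/mol in electronic energy between the minima at the two ends of the path at ωB97M-V/def2-TZVP//B3LYP-D3(BJ)/def2-SVP in the gas phase.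

What does the top look like? The optimised structure has a C8-C2 distance of 2.32 Å at the transition state. The forecast of 2.38 Å for C8-C2 proved 0.06 Å too long, which counts as a hit. The other new bond comes in with an N4-C3 distance of 2.13 Å. The forecast of 2.22 Å for N4-C3 proved 0.09 Å too long, which counts as a hit. What is the yardstick for those distances? The finished ring has a C8-C2 distance of 1.50 Å at the product end of the path and an N4-C3 distance of 1.42 Å.

Distances alone leave open how much bonding has happened, and that needs its own definition: by bond order is meant the Wiberg bond order in the IAO basis, by charge the IAO charge, at B3LYP-D3(BJ)/def2-SVP. The new bonds carry a bond order of 0.26 for C8-C2 at the transition state and a bond order of 0.33 for N4-C3. Among the bonds already present, the calculation has a bond order of 1.24 for C8-N6, a bond order of 2.37 for C2-C3 and a bond order of 2.26 for N6-N4.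

How far along is each new bond on its own scale? Here C8-C2 stands at 27% of its change in bond order, and N4-C3 stands at 30% of its change in bond order. The two forming bonds have made 28% of their change in bond order on average. The pair shows a synchronicity of 0.95 at the transition state. The blind forecast that the transition state would be central does not hold: the transition state is early.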